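In `C[C:6](=O)[N:9](C)/[C:4](C)=[N:1]/C(F)F>>C[C:6](=O)[N:1](C(F)F)/[C:4](C)=[N:9]/C`, the bond C6-N1 has to be made and the bond C6-N9 has to be broken. The step drawn here, read from left to right, is a 1,3-shift of an acyl group between the two nitrogens of an amidine. The reactant is an open-chain amidine, and neither structure holds a ring. Its carbon C4 carries a methyl group, a single bond to N9 and a double bond to N1. N9 has three carbon neighbours: C4, the carbon of a methyl group, and the carbonyl carbon C6. N1 has two neighbours: C4 and the carbon of a difluoromethyl group, which bears one hydrogen and two fluorines. C6 belongs to an acetyl group: it bears a methyl group and a doubly bonded oxygen, and both stay on it in the product. Across the C4-N1 double bond, the difluoromethyl group is drawn trans to N9. Reactant and product are isomers, and four bonds change among the atoms C6, N9, C4 and N1. C6-N1 forms, and C6-N9 breaks, so the acetyl group stands on N1 in the product, and N1 has three carbon neighbours. N9-C4 rises to a double bond, and C4-N1 drops to a single bond. N9 then has two neighbours, C4 and its methyl carbon, and that methyl group is drawn trans to N1 across the new double bond. The methyl group on C4 and the difluoromethyl group on N1 keep their places. In this class one molecule passes through the saddle point; level, geometries and harmonic frequencies: B3LYP-D3(BJ)/def2-SVP, gas phase; both barriers count from the reactant at its lowest located minimum. Added here is the change in zero-point energy, the energy that a molecule's vibrations keep even at absolute zero. A correction of -2.0 kcal/mol leads from 28.9 kcal/mol in electronic energy to 26.9 kcal/mol with zero-point energy. 59 reactions counted for the class: a median correction of -1.7 kcal/mol, four in five between -2.0 kcal/mol and -1.4 kcal/mol. A margin of 0.3 kcal/mol around the electronic barrier less 1.7 kcal/mol took in at least four in five of these reactions: keep it for a further reaction. For this reaction the median correction gives 27.2 kcal/mol, the computed barrier 26.9 kcal/mol: a gap of 0.3 kcal/mol, inside the margin.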